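How high is the barrier of the step `COc1cccc([C:6](=[O:10])[CH:4]=[C:1]=[O:5])c1.C[C:3]#[CH:9]>>COc1cccc(-[c:6]2[o:10][cH:9][c:3](C)[c:1](=[O:5])[cH:4]2)c1` at each level of theory used here, and how far does each level stand from the level of the geometries?

Two bonds have to be made, O10-C9 and C1-C3, and no bond breaks outright. The first joins the ketone oxygen O10 to the terminal alkyne carbon C9. The second joins the ketene carbon C1 to C3, the alkyne carbon that carries the methyl group. Around these new bonds the drawing changes as well: O10-C6 and C4-C1 each drop to a single bond, C6-C4 rises to a double bond, and C9-C3, a triple bond in `[CH:9]#[C:3]C`, is a double bond in the product. The six ring atoms of the product are C6, O10, C9, C3, C1 and C4. The benzene ring on C6 keeps its methoxy group and all its bonds as drawn.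

The step drawn here, read from left to right, is a [4+2] cycloaddition of an alpha-oxoketene with an alkyne to a 4H-pyran-4-one.

The saddle point and the minima on both sides were optimised at B3LYP-D3(BJ)/def2-SVP, and every other level is a single point on those geometries. What barrier does each level give? What reaction energy goes with it? By how much does each single-point barrier differ from the barrier at the level of the geometries?

For the energies, what follows is electronic energy at B3LYP-D3(BJ)/def2-SVP in the gas phase wherever nothing else is named, with each barrier counted from the separated molecules. The calculation starts from a barrier of 17.5 kcal/mol in electronic energy above the separated molecules at B3LYP-D3(BJ)/def2-SVP in the gas phase. The first single point gives a barrier of 25.7 kcal/mol in electronic energy above the separated molecules at M06-2X/6-311+G(d,p)//B3LYP-D3(BJ)/def2-SVP in the gas phase. With the basis set changed comes a barrier of 26.7 kcal/mol in electronic energy above the separated molecules at M06-2X/def2-TZVP//B3LYP-D3(BJ)/def2-SVP in the gas phase. The remaining single point yields a barrier of 20.3 kcal/mol in electronic energy above the separated molecules at PBE0-D3(BJ)/def2-TZVP//B3LYP-D3(BJ)/def2-SVP in the gas phase.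

Now the two ends of the step, taken in the same order of levels. The level of the geometries has a reaction energy in electronic energy between the separate, relaxed molecules of the two sides at B3LYP-D3(BJ)/def2-SVP in the gas phase that comes to -62.0 kcal/mol. Next stands a reaction energy in electronic energy between the separate, relaxed molecules of the two sides at M06-2X/6-311+G(d,p)//B3LYP-D3(BJ)/def2-SVP in the gas phase that comes to -55.0 kcal/mol. The following single point brings a reaction energy in electronic energy between the separate, relaxed molecules of the two sides at M06-2X/def2-TZVP//B3LYP-D3(BJ)/def2-SVP in the gas phase that comes to -55.4 kcal/mol. The series closes with a reaction energy in electronic energy between the separate, relaxed molecules of the two sides at PBE0-D3(BJ)/def2-TZVP//B3LYP-D3(BJ)/def2-SVP in the gas phase that comes to -63.0 kcal/mol.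

The shifts of the barrier against the level of the geometries remain, again level by level. In electronic energy in the gas phase, the change from B3LYP-D3(BJ)/def2-SVP to M06-2X/6-311+G(d,p)//B3LYP-D3(BJ)/def2-SVP raises the barrier, counted from the separated molecules, by 8.1 kcal/mol. In electronic energy in the gas phase, the change from B3LYP-D3(BJ)/def2-SVP to M06-2X/def2-TZVP//B3LYP-D3(BJ)/def2-SVP raises the barrier, counted from the separated molecules, by 9.2 kcal/mol. In electronic energy in the gas phase, the change from B3LYP-D3(BJ)/def2-SVP to PBE0-D3(BJ)/def2-TZVP//B3LYP-D3(BJ)/def2-SVP raises the barrier, counted from the separated molecules, by 2.8 kcal/mol.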